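Which bonds are made and broken, and between which labelled atoms, in the step `C[C@@H:1]1[CH:5]=[C:4](c2ncco2)[CH2:9][S:8]1(=O)=O>>C/[CH:1]=[CH:5]/[C:4](c1ncco1)=[CH2:9].O=[S:8]=O`?

The step drawn here, read from left to right, is a cheletropic loss of sulfur dioxide from a 3-sulfolene to a diene.

Two bonds break: C1-S8 and C9-S8, the two links that hold the sulfur in its ring. C1-C5 rises to a double bond, C4-C9 rises to a double bond, and C5-C4 drops to a single bond. All three of these joins are between atoms already bonded in the reactant, and no link appears between atoms that were unconnected.

The reactant `C[C@@H:1]1[CH:5]=[C:4](c2ncco2)[CH2:9][S:8]1(=O)=O` is a five-membered ring of four carbons and one sulfur, read in the order C1, C5, C4, C9, S8 and closing back on C1. S8 carries two doubly bonded oxygens, and both of them stay on it. C1 is a stereocentre bearing a methyl group and one hydrogen, and it is bonded to S8 and C5. C5 bears one hydrogen and is doubly bonded to C4. C4 carries an oxazole ring, attached through the ring carbon that stands between the ring nitrogen and the ring oxygen. The bonds of that oxazole ring are the same on both sides of the step. C9 is a methylene group bonded to C4 and S8.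

Two molecules result. One is sulfur dioxide, `O=[S:8]=O`, in which S8 now has no bond to carbon. The other is the open-chain diene `[CH2:9]=[C:4](/[CH:5]=[CH:1]/C)c1ncco1`, whose new features are the double bonds C1-C5 and C4-C9. The C1-C5 double bond is drawn with E geometry, the stereocentre at C1 is gone, and C9 is now a terminal methylene group.

Both barriers count from the reactant at its lowest located minimum, at B3LYP-D3(BJ)/def2-SVP in the gas phase, with geometries and harmonic frequencies of that level; in this class one molecule passes through the saddle point.

Zero-point energy is what a molecule's vibrations keep at absolute zero; a barrier takes in its change from starting point to saddle point.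

This reaction's barrier: 19.3 kcal/mol in electronic energy, 17.2 kcal/mol with zero-point energy; the correction is -2.1 kcal/mol.

Four in five of 488 counted reactions of the class show a correction from -2.2 kcal/mol to -1.7 kcal/mol, median -2.0 kcal/mol.

Taking 2.0 kcal/mol off the electronic barrier of each of these reactions gave the one with zero-point energy to within 0.3 kcal/mol in at least four cases in five: the margin to keep.

For this reaction the median correction gives 17.3 kcal/mol, the computed barrier 17.2 kcal/mol: a gap of 0.1 kcal/mol, inside the margin. On the same geometries the more reliable ωB97M-V/def2-TZVP gives this step an electronic barrier of 32.9 kcal/mol.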